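The groups around the reacting atoms can be read straight off the drawing: `CC(=O)c1ccc([C:10]2=[C:8](Cl)[C:3](=[O:6])[C:7](=[O:1])[O:4]2)cc1>>CC(=O)c1ccc([C:10]([C:8](Cl)=[C:3]=[O:6])=[O:4])cc1.[C-:7]#[O+:1]`. The step drawn here, read from left to right, is a loss of carbon monoxide from a furan-2,3-dione to an alpha-oxoketene.

The molecule on the left has a five-membered ring made of C10, C8, C3, C7 and O4, with a carbon-carbon double bond between C10 and C8. C10 carries a phenyl ring, and that phenyl ring has an acetyl group para to C10. C8 carries a chlorine atom. C3 is a ketone carbon with O6 on it. Its neighbour C7 is the carbonyl carbon of a cyclic ester, with O1 as its carbonyl oxygen and the ring oxygen O4 as its other neighbour. C7 holds both of the ring bonds that the step cuts, one on each side. O4-C7 breaks, and C7-C3 breaks. C7 and O1 leave as carbon monoxide, drawn with a formal negative charge on C7 and a formal positive charge on O1, and C7-O1 is drawn there as a triple bond. The ring is gone, and an open chain stands on the right. O4-C10 rises to a double bond, and C10 is then a ketone carbon on the phenyl ring. C8-C10 drops to a single bond. C3-C8 rises to a double bond. C3, with O6 on it, is the middle carbon of the ketene, and C8, with its chlorine atom, is the ketene's end carbon.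

A solvent model enters by single points alone, on the geometries optimised in the gas phase; every barrier is taken from the reactant at its lowest located minimum; the barriers told here are electronic energies, all at B3LYP-D3(BJ)/def2-SVP. For this step the calculation gives a barrier of 35.0 kcal/mol in the gas phase and of 37.7 kcal/mol in a conductor-like polarizable continuum model of acetonitrile: a change of +2.7 kcal/mol. Looking at all 368 counted steps of this class, the median shift of the barrier is +3.1 kcal/mol; eight of ten lie between +1.8 kcal/mol and +3.7 kcal/mol; this step, itself counted, lies within that span. Where a further step of this class comes in, add 3.1 kcal/mol to the value in the gas phase, and the result estimates that step's barrier in the conductor-like model of acetonitrile, the margin being 1.3 kcal/mol (so far does the span reach from its median); no error of a continuum model is in that margin, only the spread of the shift. Taking this step as the case, 35.0 kcal/mol plus 3.1 kcal/mol is 38.1 kcal/mol; the calculation in the conductor-like model of acetonitrile gives 37.7 kcal/mol; the gap, 0.4 kcal/mol, lies inside the margin; without the 3.1 kcal/mol of the rule the gap is 2.7 kcal/mol.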